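In `[CH:3]#[N+:9][CH2-:5].C[C:2]([N+](=O)[O-])=[CH2:4]>>C[C@:2]1([N+](=O)[O-])[CH2:5][N:9]=[CH:3][CH2:4]1` the bonds to be made are C3-C4 and C5-C2, each joining an end of one molecule to an end of the other.

As drawn, from left to right, this step is a 1,3-dipolar cycloaddition of a nitrile ylide to an alkene.

What are the two molecules on the left? In the ylide `[CH:3]#[N+:9][CH2-:5]`, C3 carries one hydrogen and a triple bond to N9. N9 bears a formal positive charge, and C5 is a methylene carbon with a formal negative charge. In the alkene `[CH2:4]=[C:2](C)[N+](=O)[O-]`, the double bond joins the methylene end C4 to C2, and C2 carries a methyl group and a nitro group.

What stands on the right? The product `C[C@@]1([N+](=O)[O-])CC=NC1` is a five-membered ring with one nitrogen atom in it.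

What is gone from the left side? None of the drawn bonds breaks. C4-C2 drops to a single bond. The triple bond at C3 is a double bond to N9 on the right. The formal charges at N9 and C5 are absent there.

What is new at C2? It is a stereocentre, drawn in one configuration.

In this class two molecules become one; geometries, harmonic frequencies and energies are all computed at B3LYP-D3(BJ)/def2-SVP in the gas phase; both reaction energies are differences between the separate, relaxed molecules of the two sides, product side less reactant side.

The correction of this step is +6.3 kcal/mol: its reaction energy is -71.1 kcal/mol in electronic energy and -64.8 kcal/mol with zero-point energy.

The correction is a change in zero-point energy, the energy that every vibration keeps even at absolute zero: two molecules end as one, so free motion has turned into further vibrations, and the product side holds more zero-point energy.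

Over 22,029 computed steps of every class in which two molecules become one (up to 28 non-hydrogen atoms), the corrections have their median at +4.5 kcal/mol; +3.4 kcal/mol to +5.6 kcal/mol holds four in five; so a step of no known class is estimated by its electronic reaction energy plus 4.5 kcal/mol, with 1.1 kcal/mol as the margin. That margin comes from the classes counted, most of them cycloadditions, and holds less often outside them.

In this one class 262 steps are counted: median correction +6.1 kcal/mol, four fifths of them between +5.6 kcal/mol and +6.6 kcal/mol; this step's own correction lies inside that range.

Knowing the class sharpens the estimate: add 6.1 kcal/mol to the electronic reaction energy of a further step to reach the one with zero-point energy, margin 0.5 kcal/mol (how far that range reaches from its median); both margins are on the correction between the two kinds of energy, neither on the level's own error.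

Worked on this step, the rule by the count of molecules gives -66.6 kcal/mol; computed: -64.8 kcal/mol; 1.8 kcal/mol apart, outside the count's margin of 1.1 kcal/mol.

The class's rule on this step: -71.1 kcal/mol plus 6.1 kcal/mol gives -65.0 kcal/mol, 0.2 kcal/mol from the computed -64.8 kcal/mol, inside the class's margin of 0.5 kcal/mol; of the two the class's rule lands nearer.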